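`CS[C:3](=[S:7])[O:1][CH2:9][CH2:4]CC#N>>CS[C:3]([SH:7])=[O:1].N#CC[CH:4]=[CH2:9]`

`CS[C:3](=[S:7])[O:1][CH2:9][CH2:4]c1ccc(Br)cc1>>CS[C:3]([SH:7])=[O:1].Brc1ccc([CH:4]=[CH2:9])cc1`

Taken from left to right as drawn, each of the two reactions is a Chugaev elimination.

Both reactions share one reacting core, and each has one molecule on the left-hand side and two on the right-hand side. On the left-hand side of the cyanomethyl member and of the 4-bromophenyl member, C3 carries a methylsulfanyl group, a double bond to S7 and a single bond to O1; O1 is bonded to C9, and C9 to C4, which bears H4. On the right-hand side of each stand a small molecule, in which C3 holds O1 by a double bond and S7 carries the former H4, and an alkene made up of C4 and C9. The right-hand side has the new H4-S7 bond, while H4-C4 and C9-O1 are gone. C4-C9 rises to a double bond, O1-C3 rises to a double bond, and C3-S7 drops to a single bond. The one group that is changed sits on C4, an atom whose bonds change, on both sides of each reaction. In the cyanomethyl member, a methylene carbon is bound to C4 and carries the cyano group, two bonds from C4. In the 4-bromophenyl member, a ring carbon is bound to C4, and the bromine stands para to that carbon.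

Only the kind of energy changes; level and medium stay B3LYP-D3(BJ)/def2-SVP and the gas phase; one definition serves both members: right-hand side less left-hand side, taken between the separate, relaxed molecules of the two sides; structures are not part of the comparison: reactants and products are those of B3LYP-D3(BJ)/def2-SVP, and so are the harmonic frequencies; lower means further towards the negative; at 1.0 kcal/mol or less apart, two reaction energies are too close to call; in the free energies the temperature is 298.15 K and each molecule is an ideal gas at 1 atm; where one molecule becomes two, vibration is traded for the free motion of a further molecule, and the entropy so gained puts the reaction energy in free energy below the electronic one.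

The reaction energies in electronic energy are 16.0 kcal/mol (the cyanomethyl member) and 12.0 kcal/mol (the 4-bromophenyl member); the difference comes to 4.0 kcal/mol, and the lower value belongs to the 4-bromophenyl member.

In free energy the reaction energy of the cyanomethyl member is -2.4 kcal/mol and that of the 4-bromophenyl member -5.8 kcal/mol: a difference of 3.4 kcal/mol, and the 4-bromophenyl member lies lower.

On paper, the 4-bromophenyl member's reaction forwards and the cyanomethyl member's backwards add up to an exchange, whose energy is the 4-bromophenyl member's reaction energy less the cyanomethyl member's.

From electronic energy to free energy, -18.4 kcal/mol is the shift of the cyanomethyl member's reaction energy and -17.8 kcal/mol that of the 4-bromophenyl member's; with its sign, the difference is -4.0 kcal/mol before and -3.4 kcal/mol after the change, 0.6 kcal/mol apart.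

For this class the count runs over 124 pairs, which draw on 141 reactions: signs aside, the median is 18.4 kcal/mol for a reaction energy's shift and 0.6 kcal/mol for a difference's change, and 1.0 kcal/mol bounds the change in eight pairs out of ten; a lower member can be named in electronic energy in 96 pairs: in free energy the same member is lower in 85, the other in none, and the call is too close in 11; this pair is one of the pairs counted for the class.

If a further pair from the class is to be judged, the difference in free energy can be put equal to the one in electronic energy, a rule that is off by 1.0 kcal/mol or less eight times out of ten; in 85 of the 96 ranked pairs the lower member stays the same; one reaction energy alone shifts by 18.4 kcal/mol in the median, at least double the 0.6 kcal/mol of a difference; agreement between the two settings is counted; the accuracy of the harmonic treatment is a separate matter.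

For this pair the rule is off by 0.6 kcal/mol, a miss within the 1.0 kcal/mol that covers eight pairs in ten; the ranking is the same both times: the 4-bromophenyl member lies lower in electronic energy and in free energy.

How often such an estimate holds was counted on some computed cases of the class; for further cases it may hold less often.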